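Bonds to make, from the labels in `C/[N+:3]([CH2-:1])=[CH:6]/C#N.COC[CH:7]=[CH2:9]>>COC[C@@H:7]1[C@H:6](C#N)[N:3](C)[CH2:1][CH2:9]1`: C6-C7 and C1-C9, with no bond to break outright. The step drawn here, read from left to right, is a 1,3-dipolar cycloaddition of an azomethine ylide to an alkene. The azomethine ylide is `[CH2-:1]/[N+:3](C)=[CH:6]\C#N`. Its centre is N3, drawn with the positive charge, a methyl group, a single bond to C1 and a double bond to C6. C1 is a methylene end that carries the negative charge and has two hydrogens. C6 bears one hydrogen and the cyano group. The two ends of the ylide therefore differ as drawn: a bare methylene at one, a cyano-bearing carbon at the other.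

The alkene is `[CH2:9]=[CH:7]COC`. Its double bond joins C7 and C9. C9 is a terminal methylene with two hydrogens. C7 bears one hydrogen and a methoxymethyl group, which is a methylene linked through oxygen to a methyl. The labels give the pairing: C7, the substituted alkene carbon, bonds to C6, the cyano-bearing carbon, and C9 bonds to C1, the methylene end of the ylide. C7-C9 drops to a single bond, and so does N3-C6. The C1-N3 link is drawn as a single bond on both sides of the arrow. In the calculation the transition state has the exo shape.

The product `COC[C@H:7]1[CH2:9][CH2:1][N:3](C)[C@H:6]1C#N` is a five-membered ring of N3, C1, C9, C7 and C6, closed by the two new bonds. N3 is now a neutral amine nitrogen bearing the methyl group, C6 bears the cyano group and C7 the methoxymethyl group. Both formal charges are gone, and C6 and C7 are stereocentres as drawn.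

Barriers from the complex of the two partners, in electronic energy, in the gas phase, on geometries optimised at B3LYP-D3(BJ)/def2-SVP. The barriers here count from the complex to which the two molecules first bind: at B3LYP-D3(BJ)/def2-SVP it lies 8.3 kcal/mol below them, and from them the barrier would read -3.2 kcal/mol, a negative number. Keep basis-set superposition in mind: with a double-zeta basis, partners that sit close use each other's basis functions, so the complex and the saddle point both come out a few kcal/mol too low relative to the separated molecules. The barrier of this step: 5.1 kcal/mol at B3LYP-D3(BJ)/def2-SVP; 6.9 kcal/mol at B3LYP-D3(BJ)/def2-TZVP; the move, +1.8 kcal/mol. The class's own record, 308 steps computed alike: a median move of +1.4 kcal/mol, eight of ten from +0.8 kcal/mol to +1.9 kcal/mol: this step lies inside that span. The barrier at B3LYP-D3(BJ)/def2-SVP with the class's median added came within 0.6 kcal/mol of the barrier at B3LYP-D3(BJ)/def2-TZVP in eight of ten or more of these steps: allow for as much on a next step of the class. For this step the sum is 6.5 kcal/mol and the barrier at B3LYP-D3(BJ)/def2-TZVP 6.9 kcal/mol: 0.4 kcal/mol apart, within the allowance; without the median added the miss is 1.8 kcal/mol; this step is itself among the 308 steps counted.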